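Note to self, so I can redo this from the drawing alone. The forecaster could see the structures and the bonds that change, plus the level and the medium. It could see no number from the calculation. The step as drawn: `c1ccc(C[S:2][O:5][CH2:8][C:6]#[CH:7])nc1>>c1ccc(C[S@:2]([CH:7]=[C:6]=[CH2:8])=[O:5])nc1`. As drawn, from left to right, this step is a [2,3]-sigmatropic rearrangement of a propargylic sulfenate to an allenyl sulfoxide.

Reading the left side first: S2 carries the methylene that leads to the pyridine ring, and S2 is tied to O5. O5 is tied to C8, C8 to C6, and C6 to C7 through the triple bond, with C7 at the terminal end of the chain. On the right, S2 holds C7 and a doubly bonded O5, and the chain of C7, C6 and C8 is an allene with a methylene end at C8. C7-S2 forms and C8-O5 breaks. As drawn, C6-C8 rises to a double bond, O5-S2 rises to a double bond, and the triple bond C7-C6 drops to a double bond. S2, O5, C8, C6 and C7 are the atoms in play, and they make a ring of five atoms at the transition state.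

Now the forecast. The forecaster reasoned that trading the sulfur-oxygen single bond for a sulfoxide bond, a carbon-sulfur bond and an allene would pay clearly in energy. From that trade the forecaster expected an early transition state, on the reactant side. The forecaster thought the pyridine-bearing group on sulfur would be a spectator. It reasoned that the terminal carbon C7 would be easy to reach, and that the cyclic arrangement should form readily. The forecaster inferred its barrier from that ease of approach. The forecaster expected C8-O5 to be only moderately stretched at the transition state and C7-S2 to be still long.

Now the calculation, energy first. Barriers are counted from the minimum at the reactant end of the path; unless something else is named they are given in electronic energy, in the gas phase, at ωB97M-V/def2-TZVP//B3LYP-D3(BJ)/def2-SVP. The climb comes out as a barrier in electronic energy above the minimum at the reactant end of the path at ωB97M-V/def2-TZVP//B3LYP-D3(BJ)/def2-SVP in the gas phase that comes to 23.9 kcal/mol. The blind forecast of 17.0 kcal/mol for the barrier in electronic energy above the minimum at the reactant end of the path at ωB97M-V/def2-TZVP//B3LYP-D3(BJ)/def2-SVP in the gas phase was 6.9 kcal/mol too low. The step as a whole carries a -3.8 kcal/mol reaction energy in electronic energy between the minima at the two ends of the path at ωB97M-V/def2-TZVP//B3LYP-D3(BJ)/def2-SVP in the gas phase.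

Next, the two bonds that carry the change. The breaking bond starts from a C8-O5 distance of 1.42 Å at the reactant end of the path and reaches a C8-O5 distance of 1.87 Å at the transition state. The forecast of 1.95 Å for C8-O5 was 0.08 Å too long, which counts as a hit. For the forming bond I note a C7-S2 distance of 2.32 Å and a C7-S2 distance of 1.83 Å at the product end of the path. The blind forecast of 2.45 Å for C7-S2 at the transition state was 0.13 Å too long, which counts as a hit.

Then the electrons. Charges are IAO charges and bond orders are Wiberg bond orders in the IAO basis, at B3LYP-D3(BJ)/def2-SVP. Around the ring I note a bond order of 1.40 for C6-C8 at the transition state, a bond order of 2.38 for C7-C6 and a bond order of 1.11 for O5-S2. Charges go beside the same atom in the reactant. At the oxygen the charge runs from -0.49 e on O5 at the reactant end of the path to -0.65 e on O5 at the transition state. At sulfur it runs from 0.33 e on S2 at the reactant end of the path to 0.67 e on S2 at the transition state. At the methylene carbon it runs from -0.05 e on C8 at the reactant end of the path to -0.14 e on C8 at the transition state. At the terminal alkyne carbon it runs from -0.22 e on C7 at the reactant end of the path to -0.24 e on C7 at the transition state.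

How far have the two main bonds come at the saddle point? The forming one shows a bond order of 0.40 for C7-S2, the breaking one a bond order of 0.50 for C8-O5. C7-S2 has covered 48% of the way to its product bond order, and C8-O5 has covered 48% of the way to its product bond order. At the transition state, C8-O5 and C7-S2 are about equally far along. On average the two forming and breaking bonds stand at 48% of their change in bond order at the transition state. Along the path the bonds change in one stage. As for its place on the path, the blind forecast that the transition state would be early does not hold: the transition state is central.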